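`CO[C:6]([O:2][C@@H:8](C(N)=O)[CH:1]=[CH2:3])=[CH2:9]`

I start with the bonds. C9-C3 forms. O2-C8 breaks. Those are the two events that rebuild the skeleton. Around them the double bonds change places. C6-O2 rises to a double bond and C8-C1 rises to a double bond. C9-C6 drops to a single bond and C1-C3 drops to a single bond.

Now the structures. The reactant is `CO[C:6]([O:2][C@@H:8](C(N)=O)[CH:1]=[CH2:3])=[CH2:9]`. O2 links C6 to C8. C6 carries a methoxy group and the methylene end C9. C8 carries the primary amide group and the vinyl unit of C1 and C3. The product is `CO[C:6](=[O:2])[CH2:9][CH2:3]/[CH:1]=[CH:8]\C(N)=O`. O2 has become the carbonyl oxygen of a methyl ester, and the new alkene lies next to the amide group.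

I count the reacting atoms: C9, C6, O2, C8, C1, C3. At the saddle point they form a ring of six atoms, and its shape is a boat.

The saddle point and the minima on both sides were optimised at B3LYP-D3(BJ)/def2-SVP. Every other level enters as a single point on those geometries.

What is open? How high is the barrier at the geometry's own level? What does each of the other levels give for it? How far does each number stand from the first one?

I fix the convention before any number: energies are given in electronic energy at B3LYP-D3(BJ)/def2-SVP in the gas phase, unless something else is named, and a barrier is counted from the reactant at its lowest located minimum.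

At the geometry's own level I find a 22.0 kcal/mol barrier in electronic energy above the reactant at its lowest located minimum at B3LYP-D3(BJ)/def2-SVP in the gas phase. The other side of the step comes with a reaction energy in electronic energy between the separate, relaxed molecules of the two sides at B3LYP-D3(BJ)/def2-SVP in the gas phase that comes to -39.2 kcal/mol.

Next I take the level with the closest name. Here the single points yield a 22.7 kcal/mol barrier in electronic energy above the reactant at its lowest located minimum at B3LYP/6-31G(d)//B3LYP-D3(BJ)/def2-SVP in the gas phase. For the shift, set against B3LYP-D3(BJ)/def2-SVP, B3LYP/6-31G(d)//B3LYP-D3(BJ)/def2-SVP moves the barrier, counted from the reactant at its lowest located minimum, by 0.7 kcal/mol, which counts as about the same, both in electronic energy in the gas phase.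

I go on to the next level. The computed result is a 29.2 kcal/mol barrier in electronic energy above the reactant at its lowest located minimum at M06-2X/6-31G(d)//B3LYP-D3(BJ)/def2-SVP in the gas phase. Set against B3LYP-D3(BJ)/def2-SVP, M06-2X/6-31G(d)//B3LYP-D3(BJ)/def2-SVP raises the barrier, counted from the reactant at its lowest located minimum, by 7.2 kcal/mol, both in electronic energy in the gas phase.

One level remains. It comes out with a 28.8 kcal/mol barrier in electronic energy above the reactant at its lowest located minimum at ωB97M-V/def2-TZVP//B3LYP-D3(BJ)/def2-SVP in the gas phase. Set against B3LYP-D3(BJ)/def2-SVP, ωB97M-V/def2-TZVP//B3LYP-D3(BJ)/def2-SVP raises the barrier, counted from the reactant at its lowest located minimum, by 6.8 kcal/mol, both in electronic energy in the gas phase.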